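`O=[C:4]=[CH:7]Br.FC(F)(F)[CH:6]=[O:1]`

Bromine and a hydrogen sit on C7, the terminal carbon of the ketene `O=[C:4]=[CH:7]Br`. Its other carbon, C4, carries a doubly bonded oxygen and its double bond to C7. In the aldehyde `[O:1]=[CH:6]C(F)(F)F`, C6 carries a hydrogen and the trifluoromethyl group, and it is double-bonded to O1.

What has to change? The product is `O=[C:4]1[O:1][C@@H:6](C(F)(F)F)[C@@H:7]1Br`. Two bonds form, C7-C6 and C4-O1. C7-C4 drops to a single bond, and C6-O1 drops to a single bond. The ring of the product holds four atoms, with the bromine and the trifluoromethyl group on neighbouring carbons.

Which new bond should come first? The forecaster reasoned that C4 should be strongly electrophilic and that O1 should be the nucleophilic end of the carbonyl. The forecaster pictured O1 reaching C4 first. It reasoned that C7-C6 would close only afterwards. The forecaster thought that the trifluoromethyl group would make C6 an excellent acceptor for C7 once the C4-O1 contact had formed. The bromine on C7 was thought to stabilise the developing negative charge there, which would again support that sequence.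

What should the path cost, and what form should it take? The forecaster reasoned that the barrier should be lower than for an unactivated aldehyde. It argued that a cost should remain because two bonds must form and the ketene loses its linear geometry. The forecaster judged that the transition state would be central. The forecaster concluded that no intermediate would intervene and that the single transition state would still belong to a path in two stages.

Now to the path itself, and first to what its numbers mean. Unless something else is named, an energy here is an electronic energy at B3LYP-D3(BJ)/def2-SVP in the gas phase, and a barrier is counted from the complex of the two partners. The bond orders are of Wiberg's kind, in the IAO basis and the charges are IAO charges.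

The atoms to look at are C7 and C6 on one side, C4 and O1 on the other, the ends of the two bonds that form. At 3% of the stretch of the path in which the bonds change the electronic energy at B3LYP-D3(BJ)/def2-SVP in the gas phase is 8.4 kcal/mol above the complex of the two partners, with C7-C6 at 2.50 Å (bond order 0.08), C4-O1 at 2.50 Å (0.04).

Where does the transition state lie? The same two contacts are the ones to read again at the saddle point. At 35% of that stretch the energy is 18.3 kcal/mol, with C7-C6 at 2.10 Å (bond order 0.38), C4-O1 at 2.04 Å (0.26). The blind forecast that the transition state would be central does not hold: judged by how far the bond changes have come, the transition state is early.

How high is the pass between the two ends? The calculation finds an 18.3 kcal/mol barrier in electronic energy above the complex of the two partners at B3LYP-D3(BJ)/def2-SVP in the gas phase. Right beside it stands a 19.7 kcal/mol barrier in electronic energy above the complex of the two partners at ωB97M-V/def2-TZVP//B3LYP-D3(BJ)/def2-SVP in the gas phase. The blind forecast of 14.0 kcal/mol for the barrier in electronic energy above the complex of the two partners at B3LYP-D3(BJ)/def2-SVP in the gas phase lies 4.3 kcal/mol under the calculated value.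

What stands at the product end of the stretch? The two new bonds are there to read once more. At 99% of the stretch of the path in which the bonds change the electronic energy at B3LYP-D3(BJ)/def2-SVP in the gas phase is 22.2 kcal/mol below the complex of the two partners, with C7-C6 at 1.58 Å (bond order 0.94), C4-O1 at 1.40 Å (0.95).

Do C7-C6 and C4-O1 change together, or one after the other? C7-C6 reaches half of its change at 41% of the stretch of the path in which the bonds change, and C4-O1 reaches half of its change at 50% of that stretch. The blind forecast that C4-O1 would change before C7-C6 along the path has the numbers leaning against it: they put C7-C6 ahead, though not by enough on every measure for a firm call.

That leaves the form of the path as a whole. The forecast that the path would run in two stages does not hold: the path runs in one stage.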